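How do the barriers of two rearrangements of a single molecule, one that moves a cyano group and one that moves a hydrogen atom, read from electronic energy to free energy, and what do the two series show side by side?

The first reaction is `C=C[C:5]1([C:8]#N)[NH:2][CH:3]1N>>[H]/[N:2]=[C:5](/C=C)[CH:3](N)[C:8]#N`, and the second reaction is `C[C@@H]1C(=O)[NH:12][CH:4]=[CH:9]1>>C[C@@H]1C(=O)[NH+:12]=[C-:4][CH2:9]1`.

Turn to the first reaction. What goes in is one molecule, `C=C[C:5]1([C:8]#N)[NH:2][CH:3]1N`, built on a three-membered ring of two carbons and one nitrogen. The ring atoms are C5, N2 and C3. C5 carries two groups outside the ring, a vinyl group and a cyano group whose carbon is C8. N2 carries one hydrogen. C3 carries an amino group and one hydrogen. Four bonds change. C3-N2 breaks, and with that the ring is open. C5-C8 breaks and C3-C8 forms, which means that the cyano group leaves C5 and arrives on the neighbouring carbon C3 with its triple bond to nitrogen untouched. C5-N2 rises to a double bond. The remaining ring bond, the one between the two ring carbons, stays in place and holds the product together. What comes out is `[H]/[N:2]=[C:5](/C=C)[CH:3](N)[C:8]#N`, an open chain: an imine whose nitrogen N2 still holds its hydrogen and whose carbon C5 holds the vinyl group, and next to it C3 with the amino group, the cyano group and its hydrogen. New at the end are the carbon-nitrogen double bond and a carbon that bears both an amino and a cyano group; gone is the three-membered ring. At the transition state the reacting atoms form a ring of four atoms. How high is the barrier in each kind of energy?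

The level is ωB97M-V/def2-TZVP on geometries from B3LYP-D3(BJ)/def2-SVP in the gas phase throughout; each barrier is counted from the minimum at the reactant end of the path. Temperature 298.15 K; zero-point and thermal terms from the frequencies at B3LYP-D3(BJ)/def2-SVP. The barrier of the first reaction, kind by kind, in kcal/mol: 57.7 (electronic energy), 55.2 (with zero-point energy), 55.6 (enthalpy), 54.3 (free energy, harmonic, 1 atm), 54.7 (free energy, low modes after Grimme, 1 M).

Now the second reaction. One molecule goes in again, `C[C@@H]1C(=O)[NH:12][CH:4]=[CH:9]1`, a five-membered ring that holds an amide. Going round the ring, there is a carbon with a methyl group and a hydrogen, the carbonyl carbon, the nitrogen N12 with its hydrogen, then C4 and C9, joined by a double bond, and from C9 the ring returns to the methyl-bearing carbon. C4 carries the hydrogen H4, and C9 carries a hydrogen of its own. C4-H4 breaks and C9-H4 forms: the hydrogen moves from one end of the double bond to the other. C9-C4 drops to a single bond. C4-N12 rises to a double bond. The product `C[C@@H]1C(=O)[NH+:12]=[C-:4][CH2:9]1` keeps the five-membered ring, the methyl group, the carbonyl group and the hydrogen on N12. C9 is now a methylene carbon. C4 has no hydrogen left, is joined to two neighbours and is drawn with a formal negative charge, while N12 is drawn with a formal positive charge. At the transition state three of the four named atoms form a ring, and a bond that changes lies outside it.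

From electronic energy to free energy, the second reaction's barrier in kcal/mol reads 59.4, 56.6 (zero-point energy added), 56.5 (enthalpy), 56.6 (free energy, harmonic, 1 atm), 56.6 (free energy, low modes after Grimme, 1 M).

Now the two side by side. On the part of hydrogen and the count of molecules, one or more of the bonds that form or break in the second reaction end at a hydrogen atom, in the first reaction none does; both start from one molecule and end as one. The drawings show further likenesses and differences. Both molecules are rings with a nitrogen that holds a hydrogen, and in both something moves from one carbon to the carbon next to it while a carbon-nitrogen single bond becomes a double bond. What moves is a cyano group in the first reaction and a hydrogen atom in the second reaction. The ring opens in the first reaction and stays closed in the second reaction. The first reaction ends in a molecule drawn with no formal charges, the second reaction in one drawn with two. The side groups differ too: vinyl, cyano and amino in the first reaction, methyl and carbonyl in the second reaction.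

What does zero-point energy do to each barrier? In the calculation, zero-point energy shifts the first reaction's barrier by -2.5 kcal/mol and the second's by -2.8 kcal/mol: the two steps are about the same. What comes with the step from enthalpy to free energy? From enthalpy to free energy (harmonic, 1 atm) the second reaction's barrier shifts by +0.1 kcal/mol and the first reaction's by -1.3 kcal/mol; 1.4 kcal/mol lies between the two steps, and the higher one is the second reaction's. Where does each zero-point step stand among computed reactions of its own kind? -2.5 kcal/mol is the first reaction's zero-point step; the 4,051 computed reactions from one molecule with no hydrogen among the atoms whose bonds form or break have a median of -1.8 kcal/mol, with the first tenth at -3.3 kcal/mol and the last at -0.8 kcal/mol: it lies between the two tenths. For its part, the second reaction's zero-point step, -2.8 kcal/mol, lies between the first and the last tenth of the 2,900 computed reactions from one molecule with a hydrogen among the atoms whose bonds form or break: median -3.7 kcal/mol, first and last tenth -5.5 kcal/mol and -2.6 kcal/mol. What does the change of standard state do? Moving the standard state from 1 atm to 1 M leaves both free-energy barriers as they are: in each reaction one species goes in and one saddle point comes out. How does the gap between the two barriers read at the two ends of the series? Counted as the first reaction's barrier less the second's, the gap is -1.7 kcal/mol in electronic energy and -1.9 kcal/mol in free energy (low modes after Grimme, 1 M): it has moved by less than 1.0 kcal/mol. How does this pair stand among pairs of its kind? By the computed set, this pair's two zero-point steps are about the same; in 81 of 100 pairs of this kind the zero-point step is the lower where a hydrogen is among the atoms whose bonds form or break.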